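`[H]/N=[C:2](/C)[C:4](=C)/[N:3]=C(\C)O`

Methyl and imine groups stand on C2, a methylene end stands on C4, and N3 carries a double bond to a carbon with methyl and hydroxyl groups, in `[H]/N=[C:2](/C)[C:4](=C)/[N:3]=C(\C)O>>[H]/N=[C:2](C)\[N+:3](=C(\C)O)[C-:4]=C`. A carbon-nitrogen bond forms and a carbon-carbon bond breaks: this step and the other members of its class, steps that start from one molecule, taken from two public data sets and computed anew, share this pattern of bonds. Membership goes by the changing bonds and by which of them share an atom, not by what else the molecule bears; the largest member has 10 non-hydrogen atoms. The reactant is an open chain with two carbon-nitrogen double bonds, and C4 links the two halves. At one end, C2 carries a methyl group and a double bond to a nitrogen that bears one hydrogen; its remaining bond, a single one, runs to C4. C4 carries a methylene end through a double bond, and its third neighbour is N3. N3 has two neighbours in the reactant: C4, through a single bond, and through a double bond the carbon that bears the methyl and hydroxyl groups. C2 and N3 stand apart in the reactant, with C4 between them. In the step, C2-N3 forms and C4-C2 breaks, and C2 is the atom common to both changes. In the product, N3 has three neighbours, C2, C4 and the hydroxyl-bearing carbon, and a formal positive charge. C4 has two neighbours, N3 and the methylene carbon, and a formal negative charge. B3LYP-D3(BJ)/def2-SVP, gas phase, for energies, geometries and harmonic frequencies alike; in this class one molecule passes through the saddle point, and both barriers count from the minimum at the reactant end of the path. To the electronic barrier is added the change in zero-point energy, the energy that a molecule's vibrations keep even at absolute zero. This step's barrier goes from 79.5 kcal/mol in electronic energy to 76.6 kcal/mol with zero-point energy: by -2.9 kcal/mol. Over 250 counted steps of the class: a median correction of -2.1 kcal/mol, -3.1 kcal/mol to -1.7 kcal/mol for four in five; this step's correction lies inside that range. For a further step of the class: its electronic barrier less 2.1 kcal/mol, margin 1.0 kcal/mol: enough in at least four of five counted steps. Applied here the rule yields 77.4 kcal/mol, the calculation 76.6 kcal/mol; that leaves 0.8 kcal/mol, which is inside the margin.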